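Which bonds have to be made and broken in `C[S@@:6]([S:8][CH3:3])=[O:4]>>[CH2:3]=[S:8].C[S:6][OH:4]`? H3-O4 forms, while H3-C3 and S8-S6 break.

The step drawn here, read from left to right, is a syn elimination of a thiosulfinate over five centres, giving a thiocarbonyl compound and a sulfenic acid.

What does the reactant carry at these atoms? In `[CH3:3][S:8][S@:6](C)=[O:4]`, S6 is drawn as a stereocentre and bears a methyl group, O4 through a double bond, and S8. S8 links S6 to C3, a methyl carbon that holds H3 and two further hydrogens.

What stands on the product side? The thiocarbonyl compound `[CH2:3]=[S:8]` consists of C3, S8 and the two hydrogens left on C3. The sulfenic acid `C[S:6][OH:4]` has a methyl group on S6 and, also on S6, a hydroxyl group made up of O4 and the former H3.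

What happens to the bonds that survive? C3-S8 rises to a double bond, and S6-O4 drops to a single bond.

Both levels are run on one set of geometries, from B3LYP-D3(BJ)/def2-SVP; each reaction energy is taken between the separate, relaxed molecules of the two sides; the energies are electronic, in the gas phase.

This step's reaction energy reads 21.3 kcal/mol at B3LYP-D3(BJ)/def2-SVP and 29.2 kcal/mol at B3LYP-D3(BJ)/def2-TZVP; the shift is +7.9 kcal/mol.

For this class (83 counted steps), shifts run from +5.6 kcal/mol to +8.2 kcal/mol in eight cases of ten, with a median of +7.1 kcal/mol; among those counted, this step lies inside that span.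

With a further step of this class in hand, its reaction energy at B3LYP-D3(BJ)/def2-SVP plus 7.1 kcal/mol stands for the one at B3LYP-D3(BJ)/def2-TZVP, with a margin of 1.5 kcal/mol, as far as that span reaches from the median; the margin tells how well the one level can stand in for the other in this class, not how accurate either is.

On this step: 21.3 kcal/mol plus 7.1 kcal/mol gives 28.4 kcal/mol; the value computed at B3LYP-D3(BJ)/def2-TZVP is 29.2 kcal/mol; the difference, 0.8 kcal/mol, is inside the margin.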